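`O[C:6](=[CH2:2])/[CH:5]=[CH:8]/O`

Notes to self on the ring closure of the dihydroxy diene. The reacting atoms are C2, C6, C5 and C8, and at the transition state they form a ring of four atoms. Reactant: `O[C:6](=[CH2:2])/[CH:5]=[CH:8]/O`. Product: `O[C:6]1=[CH:5][C@H:8](O)[CH2:2]1`. In the reactant these four carbons are an open chain. C2 is the terminal methylene carbon, doubly bonded to C6. C6 carries a hydroxyl group and is singly bonded to C5. C5 is doubly bonded to C8, and C8 carries the other hydroxyl group. C2 and C8 are the two ends of the chain and are not bonded to each other.

Reading the product against that: C8-C2 forms, and this is the only new bond. C6-C2 drops to a single bond. C6-C5 rises to a double bond. C8-C5 drops to a single bond. The product is a cyclobutene with the double bond between C6 and C5, one hydroxyl group still on C6, the other on C8, which is now a stereocentre. No bond breaks outright; three bonds swap their order around the one that closes.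

Questions I want answered while walking the path. How high is the climb? Where in the stretch of bond change does the transition state lie? Do the four bonds change in one go or in separate phases? And how long is C8-C2 at the top?

Conventions, so I do not trip over them later: unless something else is named, an energy here is an electronic energy at B3LYP-D3(BJ)/def2-SVP in the gas phase, and a barrier is counted from the minimum at the reactant end of the path; bond orders are Wiberg bond orders in the IAO basis.

Now the walk, from the reactant end. The thing to watch is the distance between the two chain ends and how much bond there is between them. At the opening point I noted, at 24% of the stretch of the path in which the bonds change the electronic energy at B3LYP-D3(BJ)/def2-SVP in the gas phase is 26.3 kcal/mol above the minimum at the reactant end of the path, with C8-C2 at 2.42 Å (bond order 0.20).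

Next thing to look at is the top of the profile, again with the eye on the two chain ends. There, at 54% of that stretch the energy is 35.1 kcal/mol, with C8-C2 at 2.15 Å (bond order 0.52).

Where does the saddle point sit? In the calculation, the transition state comes at 54% of the stretch of the path in which the bonds change, and judged by how far the bond changes have come, the transition state is central.

How does that place compare with the progress of the closing bond itself? The computed bond orders say that C8-C2 reaches half of its change at 52% of the stretch of the path in which the bonds change.

On the question of phases, along the path the bonds change in one stage.

Last item is the height of the climb, given at the level of the geometry and then checked with single points on the same geometries. The path itself has a 35.1 kcal/mol barrier in electronic energy above the minimum at the reactant end of the path at B3LYP-D3(BJ)/def2-SVP in the gas phase. The single-point check yields a 35.3 kcal/mol barrier in electronic energy above the minimum at the reactant end of the path at ωB97M-V/def2-TZVP//B3LYP-D3(BJ)/def2-SVP in the gas phase.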